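Take the reaction as drawn, `C[CH:5]=O.C/[CH:8]=[CH:4]\N>>C[C:5](=O)[CH:4](N)[CH2:8]C`, and look at what sits on the reacting atoms: C5 carries a methyl group, a carbonyl oxygen and H5, while C4 and C8 are the two carbons of a double bond, with an amino group on C4 and a methyl group on C8. This step is classed by the bonds that change in it: a carbon-carbon bond forms, a carbon-hydrogen bond forms, a carbon-hydrogen bond breaks and a carbon-carbon double bond becomes a single bond; the other members are steps that start from two molecules, taken from a public data set and computed anew, that share this pattern. For the class it counts which bonds change and which of them share an atom, nothing else in the molecules; no member has more than 10 non-hydrogen atoms.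

What are the two molecules? The one that holds C5 is acetaldehyde, and H5 is its aldehyde hydrogen. The other is an enamine, and you can read from the drawing that its methyl and amino groups stand cis across C4-C8. C4 and C8 each bear one hydrogen as well.

Which bonds change, then? C5-H5 breaks and H5-C8 forms, which places the aldehyde hydrogen on the carbon that holds the methyl group. C5-C4 forms, and this new bond joins the carbonyl carbon to the carbon that holds the amino group. C4-C8 drops to a single bond. What do the reacting atoms make at the saddle point? C5, H5, C8 and C4 form a ring of four atoms there.

And what is new in the product? C5 is now a ketone carbon, bonded to C4 in place of H5. C4 bears the amino group, one hydrogen, C5 and C8. C8 is the methylene carbon of an ethyl group.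

The two barriers told here count from the separated molecules; in this class two molecules meet at the saddle point; all at B3LYP-D3(BJ)/def2-SVP, geometries and harmonic frequencies too, as ideal gases at 298.15 K and 1 atm each. From electronic to Gibbs free energy a barrier adds three changes: zero-point energy, thermal enthalpy, and entropy times minus the temperature. A correction of +14.5 kcal/mol leads from this step's barrier of 44.7 kcal/mol in electronic energy to 59.2 kcal/mol in free energy. By itself the entropy term is +14.9 kcal/mol: two molecules that moved freely are one unit at the saddle point, and that motion is now vibration. +12.5 kcal/mol is the median correction over 72 of the class's steps, and +10.0 kcal/mol to +14.5 kcal/mol holds four in five of them; the step told here lies at the upper end of that range. On a further step of the class add 12.5 kcal/mol to the electronic barrier and keep a margin of 2.5 kcal/mol: that held in at least four of five counted steps. On this step the rule predicts 57.2 kcal/mol, the calculation finds 59.2 kcal/mol, 2.0 kcal/mol away, inside the margin.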